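In `N#CC[C@@H:6]1[CH2:5][CH:9]=[N:8]1>>N#CC/[CH:6]=[N:8]/[CH:9]=[CH2:5]` the one bond that has to be broken is C5-C6, and none has to be made between atoms that start apart. The step drawn here, read from left to right, is a four-electron ring opening of a 1-azetine. The reactant is a four-membered ring of three carbon atoms and one nitrogen atom. Going round it, N8 is joined to C9 by a double bond, C9 to C5 by a single bond, C5 to C6 by a single bond, and C6 back to N8 by a single bond. C9 carries one hydrogen and is the imine carbon of the ring. C5 is a methylene carbon with two hydrogens, flanked by C9 and C6. C6 is the one stereocentre as drawn: it bears one hydrogen and a cyanomethyl group, a methylene carbon with a cyano group at its end. N8 bears no hydrogen and no substituent; its two neighbours are C9 and C6. No atom of the drawn reactant carries a formal charge. Of the four bonds that change, C5-C6 alone breaks, and the ring opens between the methylene carbon and the carbon with the side chain. The other three bonds stay in place and change their order: C5-C9 rises to a double bond, N8-C6 rises to a double bond, and C9-N8 drops to a single bond. The cyano group and its methylene carbon take part in none of these changes. The product is an open chain: C5 is now a terminal methylene end with two hydrogens, C9 bears one hydrogen, and C6 bears one hydrogen and the cyanomethyl group, its stereocentre gone. The new N8-C6 double bond is drawn with the cyanomethyl group and C9 on opposite sides. In this class one molecule passes through the saddle point; level, geometries and harmonic frequencies: B3LYP-D3(BJ)/def2-SVP, gas phase; both barriers count from the reactant at its lowest located minimum. The energy that vibrations keep at absolute zero, the zero-point energy, differs between starting point and saddle point: that difference is added. 32.9 kcal/mol in electronic energy, 31.0 kcal/mol with zero-point energy: a correction of -1.9 kcal/mol. Over 329 counted reactions of the class: a median of -1.8 kcal/mol, -2.1 kcal/mol to -1.5 kcal/mol for four in five. What to try on a further reaction of the class: take off 1.8 kcal/mol, allow a margin of 0.3 kcal/mol; at least four cases in five stayed inside that. Here: 32.9 kcal/mol less 1.8 kcal/mol leaves 31.1 kcal/mol, against 31.0 kcal/mol computed: 0.1 kcal/mol apart, inside the margin.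

How often such an estimate holds was counted on some computed cases of the class; for further cases it may hold less often.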